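`[CH:6]#[N+:5][S-:4].C/[CH:2]=[N:9]/c1ccccc1>>C[C@H:2]1[S:4][N:5]=[CH:6][N:9]1c1ccccc1`

`FC(F)(F)[C:6]#[N+:5][S-:4].C/[CH:2]=[N:9]/c1ccccc1>>C[C@@H:2]1[S:4][N:5]=[C:6](C(F)(F)F)[N:9]1c1ccccc1`

One class holds both reactions shown: taken from left to right as drawn, either one is a 1,3-dipolar cycloaddition of a nitrile sulfide to an imine.

Notes for later. The hydrogen member and the trifluoromethyl member have the same imine on the left-hand side: a double bond N9-C2, with a methyl group on C2 and a phenyl group on N9. Beside it stands a nitrile sulfide, the open chain C6, N5, S4, with a triple bond C6-N5, a formal plus charge on N5 and a formal minus charge on S4. The right-hand side of each member is one molecule, a five-membered ring running C2, S4, N5, C6, N9 and back to C2, and it carries no formal charges. Two bonds are new there: C6-N9 forms, joining the nitrile carbon to the imine nitrogen, and S4-C2 forms, joining the sulfur to the imine carbon. No link between two atoms is gone altogether. Two bonds lose multiplicity instead: N9-C2 drops to a single bond, and C6-N5, triple on the left-hand side, is double on the right-hand side. The one group that differs is the substituent on C6: a hydrogen atom in the hydrogen member, a trifluoromethyl group in the trifluoromethyl member. C6 is itself an atom whose bonds change, so on both sides the group sits directly on such an atom: at the end of the chain on the left-hand side, and on the ring carbon between N5 and N9 on the right-hand side.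

Both reaction energies are defined alike: the difference between the separate, relaxed molecules of the two sides, with the left-hand side subtracted; only the kind of energy changes; level and medium stay B3LYP-D3(BJ)/def2-SVP and the gas phase; reaction energies are ranked with their signs, the more negative being the lower, and not ranked at 1.0 kcal/mol or less apart; the four numbers rest on the structures optimised at B3LYP-D3(BJ)/def2-SVP, on which the harmonic frequencies are computed at the same level; the conditions behind a free energy are an ideal gas at 1 atm for each molecule, and 298.15 K; both reactions join two molecules into one; the entropy lost with the free motion of two molecules enters only the free energy, with a plus sign.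

In electronic energy the reaction energy of the hydrogen member is -44.6 kcal/mol and that of the trifluoromethyl member -47.6 kcal/mol; the two differ by 3.0 kcal/mol, with the trifluoromethyl member the lower.

In free energy the hydrogen member shows a reaction energy of -27.8 kcal/mol, the trifluoromethyl member one of -30.4 kcal/mol; the difference comes to 2.6 kcal/mol, and the lower value belongs to the trifluoromethyl member.

The difference, the trifluoromethyl member's reaction energy less the hydrogen member's, is what a formal exchange would cost or give: the trifluoromethyl member's reaction forwards together with the hydrogen member's backwards.

On going from electronic energy to free energy the reaction energy of the hydrogen member shifts by +16.8 kcal/mol, the one of the trifluoromethyl member by +17.2 kcal/mol; the difference reads -3.0 kcal/mol in electronic energy and -2.6 kcal/mol in free energy and so changes by 0.4 kcal/mol.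

For 71 counted pairs from 58 reactions of the class, the median sizes are 17.4 kcal/mol for the shift of a reaction energy and 0.6 kcal/mol for the change of a difference; in eight pairs out of ten the change stays at 1.9 kcal/mol or less; ranking is possible in electronic energy for 54 pairs: in free energy the ranking comes out the same in 49, opposite in none, too close to call in 5; the pairs counted for the class include this pair.

For a pair of the class that was not counted, take the difference in free energy to be its value in electronic energy: within 1.9 kcal/mol of that value eight times out of ten; in 49 of the 54 ranked pairs the lower member stays the same; single reaction energies are shifted at least twice as much, 17.4 kcal/mol against 0.6 kcal/mol in the median; the 1.9 kcal/mol reflects how the differences scatter, not how accurate the harmonic treatment is.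

For this pair the rule is off by 0.4 kcal/mol, a miss within the 1.9 kcal/mol that covers eight pairs in ten; the trifluoromethyl member stays the lower member, in electronic energy and in free energy.

How often such an estimate holds was counted on some computed cases of the class; for further cases it may hold less often.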